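`[Rh+2:3]<-1<-2<-3<-4([O:2]C(=[O:5])C)(<-[n:1]5c(cc(C(N)=O)cc5Cc5ccccc5)-c5nnn(C)[cH:6]5)<-[cH-]5[cH]1[cH]2[cH]3[cH]54>>[Rh+2:3]<-1<-2<-3<-4<-5(<-[O:2]=C([OH:5])C)(<-[cH]6[cH]4[cH-]1[cH]2[cH]36)[c:6]1n(C)nnc1-c1[n:1]5c(Cc2ccccc2)cc(C(N)=O)c1`

Your question: how much does it cost the acetate on Rh3 to take H6 from the triazole? A neural network potential named OrbMol v2 gave both energies and geometries. Walk in from the far end of the drawing. A benzene ring hangs on a methylene link, and that link joins the pyridine at a carbon beside N1. The pyridine carries a carboxamide opposite N1, and its other carbon beside N1 holds the triazole. That triazole bears a methyl on the nitrogen next to C6, and C6 holds H6. N1 then leads to the metal. Arrows in the drawing mark ligand atoms that lend electrons to the metal, and neighbouring carbons with arrows are held side-on as one unit. In the starting complex Rh3 holds cyclopentadienyl and acetate. The acetate sits on Rh3 through O2, with O5 free on the same carbon. At the start C6 touches Rh3, although the drawing gives no bond. The drawing shows a metalation of an aromatic carbon by rhodium, with the proton passed to a bound carboxylate. In the drawing Rh3-C6 and H6-O5 form while C6-H6 breaks.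

The forecaster saw the structures, the kind of step and a remark on the starting form, and no number. It reasoned that an acetate held through O2 alone left O5 free to reach H6, and that with C6 already touching the metal the cost of swinging the triazole into place was largely paid. The triazole carbon-hydrogen bond seemed unusually acidic beside its ring nitrogens, and the cationic metal polarised it further, so it judged the cleavage easy, with a small allowance for strain as the chelate flattened and for the benzyl group crowding the metal beside N1. The unsubstituted ring added little crowding and, as a weaker donor, left the metal more electrophilic, which it counted as a help. For the end it weighed the lost anionic acetate donor against a strong rhodium bond to an electron-poor carbon and a hydroxyl contact, and it settled on modest exothermicity in the gas phase. It pictured a saddle fairly late in metal-carbon contact, with the distance between Rh3 and C6 only slightly longer than a finished bond. It took C6-H6 to be moderately stretched, as the acidic hydrogen passed readily to O5.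

Now the calculation. OrbMol v2 was fitted to ωB97M-V/def2-TZVPD, and a small network taught at this level on like steps corrected the electronic energies. The complex bears one positive charge overall, and the counterion was left out. Gas-phase electronic energy is meant, counted from the first minimum. The step asks for a climb of 6.2 kcal/mol to the saddle point. One initial conformer stands behind the barrier. The guess for the barrier, 11.0 kcal/mol, ended up 4.8 kcal/mol too high. Electronic energies contain no zero-point energy, while a hydrogen moves in this step. Opening the carboxylate chelate comes before this step and is not in the barrier. The second minimum sits 11.8 kcal/mol below the first. On the end minus the start the forecaster said -5.0 kcal/mol, which is 6.8 kcal/mol too high. The same profile gives 18.0 kcal/mol for the reverse step.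

Next come the bonds that change. Rh3-C6 moves from 2.65 Å before the step to 2.21 Å at the transition state and to 2.01 Å after the step. For Rh3-C6 at the saddle the forecast was 2.17 Å, 0.04 Å too short. Before the step C6-H6 is 1.08 Å, at the transition state 1.28 Å. For C6-H6 in the transition state the guess came to 1.33 Å, 0.05 Å too long. H6-O5 moves from 1.33 Å at the transition state to 0.98 Å after the step. At the transition state the angle C6-H6-O5 comes to 177°. Last come the atoms that stay on the metal. Rh3-N1 is 2.13 Å in the transition structure, against 2.08 Å before the step and 2.16 Å after the step. Rh3-O2 is 2.06 Å at the transition state, against 2.02 Å before the step and 2.12 Å after the step. The angle N1-Rh3-C6 is 78° at the transition state and 78° after the step. The angle O2-Rh3-C6 is 95° at the saddle point.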